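Let us start with what the drawing tells us. The reactant is `C[C@@:6](C1OCCO1)([CH2:7][CH:1]=[CH2:2])[CH:3]=[CH2:4]`. C6 is a quaternary carbon: it carries a methyl group, a dioxolane ring attached through the carbon that sits between the two oxygens, the vinyl group C3 and C4, and the allyl arm that runs from C7 through C1 to C2. C2 and C4 are both terminal methylene carbons, and each bears only hydrogens. The dioxolane ring has five atoms and takes no part in the bond changes.

Now we read the product, `C/[C:6](C1OCCO1)=[CH:3]\[CH2:4][CH2:2][CH:1]=[CH2:7]`. C2-C4 forms and C7-C6 breaks. C1-C7 rises to a double bond and C6-C3 rises to a double bond, while C2-C1 drops to a single bond and C3-C4 drops to a single bond. C6 therefore ends as an alkene carbon that still holds the methyl group and the dioxolane ring, and C7 ends as a terminal methylene carbon. At the saddle point the reacting atoms form a ring of six atoms, and its shape is a chair.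

What do we want to know? How high is the barrier here, and how does that number depend on the level we name beside it? Before any energy goes on the board we fix our convention: the level is B3LYP-D3(BJ)/def2-SVP in the gas phase and the energies are given in electronic energy, unless something else is named; a barrier is counted from the reactant at its lowest located minimum.

For the climb itself, the barrier in electronic energy above the reactant at its lowest located minimum in the gas phase, always with the saddle point and the minima on both sides as optimised at B3LYP-D3(BJ)/def2-SVP, comes to 32.1 kcal/mol at B3LYP-D3(BJ)/def2-SVP, 33.2 kcal/mol at PBE0-D3(BJ)/def2-TZVP, 38.9 kcal/mol at ωB97M-V/def2-TZVP and 38.6 kcal/mol at ωB97X-D/def2-TZVP.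

Next we turn to the two sides of the step, one level after another. With the geometry's own level we get a reaction energy in electronic energy between the separate, relaxed molecules of the two sides at B3LYP-D3(BJ)/def2-SVP in the gas phase that comes to -1.0 kcal/mol. The next entry on our board is a reaction energy in electronic energy between the separate, relaxed molecules of the two sides at PBE0-D3(BJ)/def2-TZVP//B3LYP-D3(BJ)/def2-SVP in the gas phase that comes to -1.9 kcal/mol. Below it we write a reaction energy in electronic energy between the separate, relaxed molecules of the two sides at ωB97M-V/def2-TZVP//B3LYP-D3(BJ)/def2-SVP in the gas phase that comes to 0.3 kcal/mol. The remaining entry is a reaction energy in electronic energy between the separate, relaxed molecules of the two sides at ωB97X-D/def2-TZVP//B3LYP-D3(BJ)/def2-SVP in the gas phase that comes to -1.3 kcal/mol.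

Now the shifts, in the same order. For the barrier, going from B3LYP-D3(BJ)/def2-SVP to PBE0-D3(BJ)/def2-TZVP//B3LYP-D3(BJ)/def2-SVP, in electronic energy in the gas phase, raises the barrier, counted from the reactant at its lowest located minimum, by 1.1 kcal/mol. In turn, going from B3LYP-D3(BJ)/def2-SVP to ωB97M-V/def2-TZVP//B3LYP-D3(BJ)/def2-SVP, in electronic energy in the gas phase, raises the barrier, counted from the reactant at its lowest located minimum, by 6.8 kcal/mol. Finally, going from B3LYP-D3(BJ)/def2-SVP to ωB97X-D/def2-TZVP//B3LYP-D3(BJ)/def2-SVP, in electronic energy in the gas phase, raises the barrier, counted from the reactant at its lowest located minimum, by 6.5 kcal/mol.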